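The bonds to be made and broken stand in the drawing `C[N+:6](C)(C)[N-:9][C:7](=[O:3])[c:1]1cccc([N+](=O)[O-])c1>>C[N:6](C)C.O=[N+]([O-])c1ccc[c:1]([N:9]=[C:7]=[O:3])c1`: C1-N9 forms, and C1-C7 and N9-N6 break. The step drawn here, read from left to right, is a Curtius-type rearrangement of an N-acyl aminimide, the carbon group passing from the acyl carbon to nitrogen as the tertiary amine leaves. The reactant is one molecule with two formal charges on neighbouring atoms. N6 carries three methyl groups and a formal positive charge, and its fourth bond runs to N9, which carries a formal negative charge. N9 has two partners, N6 and C7, and bears no hydrogen. C7 is a carbonyl carbon, bonded to O3, N9 and the ring carbon C1. C1 belongs to a six-membered benzene ring, and a nitro group stands meta to it. Two products come from this one molecule. One is the tertiary amine, N6 with its three methyl groups and no formal charge. The other is an aryl isocyanate, in which N9 is bonded to C1 and C7 and carries no formal charge. C7-N9 rises to a double bond, and C7 has two partners, N9 and O3, each joined to it by a double bond. One level serves throughout, B3LYP-D3(BJ)/def2-SVP, and the energies are electronic; each barrier stands above the reactant at its lowest located minimum; every structure stays as optimised in the gas phase; a solvent model changes the energy alone. For this step the calculation gives a barrier of 42.2 kcal/mol in a conductor-like polarizable continuum model of acetonitrile and of 41.9 kcal/mol in the SMD (solvation model based on density) continuum model of acetonitrile, a shift of -0.3 kcal/mol with the change of model. With 33 steps of this class counted, the median shift of the barrier is -0.3 kcal/mol; eight of ten lie between -0.4 kcal/mol and -0.1 kcal/mol; this step, itself counted, lies within that span. Should a further step of the class come up, the barrier in the SMD model of acetonitrile is estimated as the one in the conductor-like model of acetonitrile less 0.3 kcal/mol, in most cases within 0.2 kcal/mol, the span's greatest distance from the median; that margin is on the change of model alone; with 0.2 kcal/mol of margin on 0.3 kcal/mol, eight cases of ten share the sign of the shift, while its size runs from -0.4 kcal/mol to -0.1 kcal/mol: which way is settled, how far is not. For the step at hand, 42.2 kcal/mol less 0.3 kcal/mol gives 41.9 kcal/mol, the very value computed in the SMD model of acetonitrile, to the tenth; had nothing been taken off, 0.3 kcal/mol would lie between the two.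

How often such an estimate holds was counted on some computed cases of the class; for further cases it may hold less often.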